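Note to self: sort out what "the barrier" means for this step. In `CC/[CH:6]=[CH:3]\[CH:9]=[CH2:2]` the ethyl group sits on C6, next to C3, and C2 at the far end of the chain is a bare methylene end. In `CCOC(=O)[C:5]#[CH:7]` the ester group sits on C5, and C7 carries one hydrogen. The step as drawn is `CC/[CH:6]=[CH:3]\[CH:9]=[CH2:2].CCOC(=O)[C:5]#[CH:7]>>CCOC(=O)[C:5]1=[CH:7][C@@H:6](CC)[CH:3]=[CH:9][CH2:2]1`. Two new bonds form, C2-C5 and C6-C7. C9-C3 rises to a double bond, and C2-C9 and C3-C6 each drop to a single bond. C5-C7 is a triple bond as drawn on the left and a double bond in the product. The product carries a six-membered ring, with the ester group and the ethyl group both on it.

As drawn, from left to right, this step is a Diels-Alder reaction with an alkyne as the dienophile.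

Turning an acyl group about its bond to the alkyne carbon can give more than one saddle point, and only one of them is given here, so its barrier is not shown to be the lowest; in a check of twelve reactions of ester and ketone alkynes (b3lyp-d3bj with def2-svp, three starts each, one group turned) two or three were found, the next about as high as the lowest on ten.

Now what one would expect from the structures alone. The forecaster reasoned that the ethyl group on C6 would push the barrier up slightly, and that the ester group on C5 would bring it down. It reasoned that an alkyne should be a somewhat poorer partner than an activated alkene, so the barrier should lie a little above that case. The forecaster argued that two pi bonds would give way to two sigma bonds, and that the energy released should exceed that of an alkene partner.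

Time for energies, and first the convention for them. Unless something else is named, barriers are counted from the separated molecules and given in electronic energy, in the gas phase, at ωB97M-V/def2-TZVP//B3LYP-D3(BJ)/def2-SVP. The calculation arrives at a 23.5 kcal/mol barrier above the separated molecules, in electronic energy at ωB97M-V/def2-TZVP//B3LYP-D3(BJ)/def2-SVP in the gas phase. The blind forecast of 22.0 kcal/mol for the barrier in electronic energy above the separated molecules at ωB97M-V/def2-TZVP//B3LYP-D3(BJ)/def2-SVP in the gas phase lies 1.5 kcal/mol under the calculated value and counts as a hit.

So far the zero has been the separated molecules. The other candidate is the complex that the two partners form. That zero carries a 24.3 kcal/mol barrier above the complex of the two partners, in electronic energy at ωB97M-V/def2-TZVP//B3LYP-D3(BJ)/def2-SVP in the gas phase. The two zeros also stand apart at the level used for the geometries. Counted from the complex of the two partners the barrier in electronic energy at B3LYP-D3(BJ)/def2-SVP in the gas phase is 2.4 kcal/mol higher than counted from the separated molecules. The depth of the complex is no sharp number here: in a double-zeta basis close partners borrow each other's basis functions, and that lowers both the complex and the transition state by a few kcal/mol against the separated molecules.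

Next question: what happens to the number when the geometries stay put and only the energy method changes? With the saddle point and the minima on both sides kept as optimised at B3LYP-D3(BJ)/def2-SVP, the barrier in electronic energy above the separated molecules in the gas phase comes to 16.9 kcal/mol at B3LYP-D3(BJ)/def2-SVP, 17.9 kcal/mol at PBE0-D3(BJ)/def2-TZVP, 23.3 kcal/mol at ωB97X-D/6-311+G(d,p), 24.4 kcal/mol at ωB97X-D/def2-TZVP and 23.5 kcal/mol at ωB97M-V/def2-TZVP. Now the shifts against the geometry's own level, one at a time. In electronic energy in the gas phase, the change from B3LYP-D3(BJ)/def2-SVP to PBE0-D3(BJ)/def2-TZVP//B3LYP-D3(BJ)/def2-SVP moves the barrier, counted from the separated molecules, by 1.0 kcal/mol: the two values count as about the same. Two further shifts belong beside that one. In electronic energy in the gas phase, the change from B3LYP-D3(BJ)/def2-SVP to ωB97X-D/6-311+G(d,p)//B3LYP-D3(BJ)/def2-SVP raises the barrier, counted from the separated molecules, by 6.4 kcal/mol. In electronic energy in the gas phase, the change from B3LYP-D3(BJ)/def2-SVP to ωB97X-D/def2-TZVP//B3LYP-D3(BJ)/def2-SVP raises the barrier, counted from the separated molecules, by 7.5 kcal/mol.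

Last of the variations comes the medium, starting with the polar solvent. Going from the gas phase to a conductor-like polarizable continuum model of acetonitrile at B3LYP-D3(BJ)/def2-SVP, in electronic energy, moves the barrier, counted from the separated molecules, by 0.3 kcal/mol: the two values count as about the same; going from the gas phase to the SMD (solvation model based on density) continuum model of acetonitrile at B3LYP-D3(BJ)/def2-SVP, in electronic energy, moves the barrier, counted from the separated molecules, by 0.1 kcal/mol: the two values count as about the same. Now the second solvent. Going from the gas phase to a conductor-like polarizable continuum model of toluene at B3LYP-D3(BJ)/def2-SVP, in electronic energy, moves the barrier, counted from the separated molecules, by 0.2 kcal/mol: the two values count as about the same; going from the gas phase to the SMD (solvation model based on density) continuum model of toluene at B3LYP-D3(BJ)/def2-SVP, in electronic energy, moves the barrier, counted from the separated molecules, by 0.2 kcal/mol: the two values count as about the same.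

Where does the step lead? The computed path ends with a reaction energy of -69.6 kcal/mol between the minima at the two ends of the path, in electronic energy at ωB97M-V/def2-TZVP//B3LYP-D3(BJ)/def2-SVP in the gas phase. The geometry's method gives a reaction energy of -70.0 kcal/mol between the minima at the two ends of the path, in electronic energy at B3LYP-D3(BJ)/def2-SVP in the gas phase. The two sides show a reaction energy of -71.1 kcal/mol between the separate, relaxed molecules of the two sides, in electronic energy at ωB97M-V/def2-TZVP//B3LYP-D3(BJ)/def2-SVP in the gas phase. The blind forecast of -52.0 kcal/mol for the reaction energy in electronic energy between the separate, relaxed molecules of the two sides at ωB97M-V/def2-TZVP//B3LYP-D3(BJ)/def2-SVP in the gas phase lies 19.1 kcal/mol over the calculated value.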